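Start with the bonds that have to be made and broken, and read them off the labels in `CC/[C:5](C)=[S+:8]/[O-:7].COC(=O)[CH:4]=[CH2:1]>>CC[C@@:5]1(C)[S:8][O:7][CH2:1][C@H:4]1C(=O)OC`. The step drawn here, read from left to right, is a 1,3-dipolar cycloaddition of a sulfine (a thiocarbonyl oxide) to an alkene. Which bonds are new? Two bonds form, C5-C4 and O7-C1. Which ones change and stay in place? C5-S8 drops to a single bond, and C4-C1 drops to a single bond as well. As drawn, neither of these two comes apart, and no bond breaks outright. What about S8-O7? You see it as a single line on both sides of the arrow, so leave it at that.

Now look at the two molecules. On the left you have the sulfine `CC/[C:5](C)=[S+:8]/[O-:7]`. Its carbon, C5, carries a methyl group and an ethyl group and is doubly bonded to S8. S8 bears the positive formal charge, and O7, attached to S8, bears the negative one. The other molecule is methyl acrylate, `[CH2:1]=[CH:4]C(=O)OC`. C1 is its methylene end, with two hydrogens, and C4 carries one hydrogen and the methyl ester group.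

What do you get? You get a neutral five-membered ring, running C5, S8, O7, C1, C4, with sulfur and oxygen side by side. C5 now bears the methyl group, the ethyl group, S8 and C4, and the formal charges on S8 and O7 are gone. And the saddle point? In the calculation the reacting atoms there form a ring of five atoms, and the shape is endo, with the ester carbonyl group s-trans to the reacting C4-C1 double bond.

Counted from the separated molecules: electronic energies, gas phase, geometries from B3LYP-D3(BJ)/def2-SVP throughout. The barrier of this step: 6.7 kcal/mol at B3LYP-D3(BJ)/def2-SVP; 17.2 kcal/mol at B3LYP-D3(BJ)/def2-TZVP; the move, +10.5 kcal/mol. The class's own record, 423 steps computed alike: a median move of +9.3 kcal/mol, eight of ten from +7.8 kcal/mol to +11.0 kcal/mol: this step lies inside that span. The barrier at B3LYP-D3(BJ)/def2-SVP with the class's median added came within 1.7 kcal/mol of the barrier at B3LYP-D3(BJ)/def2-TZVP in eight of ten or more of these steps: allow for as much on a next step of the class. For this step the sum is 16.0 kcal/mol and the barrier at B3LYP-D3(BJ)/def2-TZVP 17.2 kcal/mol: 1.2 kcal/mol apart, within the allowance.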